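Which bonds change in the step `COC/[C:1](=[N:8]\C)[O:9][C:7](C)=O>>COC[C:1]([N:8](C)[C:7](C)=O)=[O:9]`, and where does this step stand in its class?

N8-C7 forms and O9-C7 breaks. The step drawn here, read from left to right, is a Mumm rearrangement.

The reactant is an open chain with no ring. In it, C1 has three partners: the methylene carbon of a methoxymethyl group, N8 through a double bond, and O9 through a single bond. N8 bears a methyl group as its second partner. O9 links C1 to C7, and C7 is the carbonyl carbon of an acetyl group.

The product is an open-chain imide. Its nitrogen, N8, is bonded to three carbons: C1, C7 and the methyl carbon. C7 passes from O9 to N8, and the acetyl group stands on nitrogen in the product. O9 has C1 as its sole partner on the product side, where C1-O9 rises to a double bond and C1-N8 drops to a single bond. C1 is now the carbonyl carbon of a methoxyacetyl group, and both carbonyl carbons are attached to N8. No hydrogen sits on N8 or O9 on either side.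

Both levels are run on one set of geometries, from B3LYP-D3(BJ)/def2-SVP; electronic energies in the gas phase are used throughout; each reaction energy is taken between the reactant and the product, each at its lowest located minimum. At B3LYP-D3(BJ)/def2-SVP this step's reaction energy is -18.9 kcal/mol; at ωB97M-V/def2-TZVP it is -16.3 kcal/mol; that is a shift of +2.6 kcal/mol. Over 147 counted steps of this class, shifts run from +1.5 kcal/mol to +3.1 kcal/mol in eight cases of ten, with a median of +2.3 kcal/mol; among those counted, this step lies inside that span. Given a further step of the class, the estimate of the reaction energy at ωB97M-V/def2-TZVP is the value at B3LYP-D3(BJ)/def2-SVP plus 2.3 kcal/mol, allowing 0.8 kcal/mol, as far as that span reaches from the median; such a margin covers the move from one level to the other and says nothing of the error left at the second. On this step: -18.9 kcal/mol plus 2.3 kcal/mol gives -16.6 kcal/mol; at ωB97M-V/def2-TZVP the calculation gives -16.3 kcal/mol, a gap of 0.3 kcal/mol, inside the margin.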